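Two bonds have to be made in `COC(=O)[C:9]#[N+:3][N-:7]C.N#C/[CH:4]=[CH:2]\C#N>>COC(=O)[C:9]1=[N:3][N:7](C)[C@@H:2](C#N)[C@H:4]1C#N`: C9-C4 and N7-C2. As drawn, from left to right, this step is a 1,3-dipolar cycloaddition of a nitrile imine to an alkene.

Of the bonds already there, none breaks outright. C9-N3 drops to a double bond, from the triple bond drawn in the reactant. C4-C2 drops to a single bond. N7-N3 is drawn as a single bond on both sides of the arrow, so the drawing gives it no change to name.

Now the partners, atom by atom. The nitrile imine `C[N-:7][N+:3]#[C:9]C(=O)OC` is an open chain of three reacting atoms: C9, N3 and N7. C9 is the carbon end and carries a methyl ester group, attached through the ester's carbonyl carbon. It has no hydrogen. N3 is the middle atom, with a formal positive charge, and it carries no substituent at all. N7 is the nitrogen end, with a formal negative charge and a methyl group. So the two termini of this partner differ: an ester on the carbon end, a methyl on the nitrogen end.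

The alkene `N#C/[CH:4]=[CH:2]\C#N` is the other partner. Its two reacting atoms are C4 and C2, and each carries one hydrogen and one cyano group. The drawing puts the two cyano groups cis across the double bond. Both alkene carbons bear the same substituents, so the alkene's two ends differ only in which terminus of the nitrile imine they meet: C4 goes to C9, C2 goes to N7.

At the saddle point the reacting atoms form a ring of five atoms: C9, N3, N7, C2 and C4.

The product `COC(=O)[C:9]1=[N:3][N:7](C)[C@@H:2](C#N)[C@H:4]1C#N` is a five-membered ring with two adjacent nitrogens. The ester stays on C9, which is now double-bonded to N3. The methyl stays on N7, which is now bonded to C2. C2 and C4 are neighbouring ring carbons, each with its cyano group and its hydrogen, and each is drawn as a defined stereocentre. The formal charges on N3 and N7 are gone.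

How far a bond has come means the share that it has made of its change in Wiberg bond order between the path's two ends; energies are electronic, at B3LYP-D3(BJ)/def2-SVP, in the gas phase, counted from the complex of the two partners. The step has a barrier of 4.2 kcal/mol and a reaction energy of -50.1 kcal/mol. At the saddle point C9-C4 measures 2.21 Å (bond order 0.28) and N7-C2 measures 2.49 Å (bond order 0.19). On the mean the two forming bonds have come 22% of their way at the saddle point; the 273 steps of its class computed alike show a median of 23%, eight of ten between 19% and 26%: this step lies inside that span. These steps split at their median reaction energy, -56.0 kcal/mol: the more downhill half has its saddle points at a median of 22%, the other half at 25%: in this class the bonds have come less far at the saddle points of the more downhill steps; this step is of the less downhill half. Its class beside two others computed alike, in the order of their median reaction energies; each gives that median and the median of how far the bonds have come at the saddle points: this step's own class, 273 steps: -56.0 kcal/mol, 23%; 299 steps of the kind a 1,3-dipolar cycloaddition of a sulfine (a thiocarbonyl oxide) to an alkene: -30.6 kcal/mol, 37%; 210 steps of the kind a Diels-Alder reaction of an azine with an alkene: -7.0 kcal/mol, 42%. A next step of this step's class has 4 points to allow for around the class's median: eight of ten or more of its steps keep within that; less far the more downhill that next step is. For steps of this kind the more reliable ωB97M-V/def2-TZVP puts the reaction energy about 7 kcal/mol lower than B3LYP-D3(BJ)/def2-SVP does, which would make it about -57 kcal/mol for this step. At ωB97M-V/def2-TZVP the median reaction energy for this step's class would be about -63 kcal/mol in place of -56.0 kcal/mol. At ωB97M-V/def2-TZVP the median reaction energy for the 1,3-dipolar cycloaddition of a sulfine to an alkene would be about -27 kcal/mol in place of -30.6 kcal/mol. At ωB97M-V/def2-TZVP the median reaction energy for the Diels-Alder reaction of an azine with an alkene would be about -13 kcal/mol in place of -7.0 kcal/mol.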